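Let us put the bromo case on the board and read what sits around the reacting atoms: `[CH:4]#[N+:7][O-:1].O=C1C=CC(=O)[CH:3]=[C:9]1Br>>O=C1C=CC(=O)[C@@H:3]2[O:1][N:7]=[CH:4][C@:9]12Br`. On the left stands the small partner `[CH:4]#[N+:7][O-:1]`, a chain of three heavy atoms. C4 carries a hydrogen and is triple-bonded to N7, N7 carries a formal positive charge, and O1 carries a formal negative charge. Its partner `O=C1C=CC(=O)[C:9](Br)=[CH:3]1` is a six-membered ring with two ring carbonyl groups. The double bond C9-C3 sits between the two carbonyl carbons, with C3 bonded to one of them and C9 to the other. C3 carries a hydrogen and C9 carries the bromine. The second ring double bond has no label and stays as drawn in the product.

Two bonds form in every member, C4-C9 and O1-C3, and the reacting atoms make a ring of five atoms at the transition state. C9-C3 drops to a single bond, and C4-N7 is drawn as a double bond in the product. C9 ends up bound to C3, C4, a ring carbonyl carbon and its own group.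

Now the other three partners, which differ from the first only in the group on C9: `CC(=O)[C:9]1=[CH:3]C(=O)C=CC1=O` with the acetyl group, `O=C1C=CC(=O)[C:9](Cl)=[CH:3]1` with chlorine, and `COC(=O)[C:9]1=[CH:3]C(=O)C=CC1=O` with the methoxycarbonyl group. In each case the group sits directly on a reacting atom, the carbon that takes up the bond from C4. The members fall into two pairs as drawn. Bromo and chloro put a halogen on C9, while acetyl and methoxycarbonyl put a carbonyl carbon there, a third carbonyl group attached right at the double bond.

What would one make of this with no calculation at hand? The forecaster reasoned that the ring would be the electron-poor side of the encounter. It thought that any group pulling density out of the double bond would bring the barrier down. Anything filling the space at C9 should push the barrier up. The forecaster argued that the acetyl and methoxycarbonyl groups would pull on the double bond as a third carbonyl. It reasoned that a ketone would be the stronger acceptor because an ester oxygen would feed density back into its carbonyl. The forecaster judged that the halogens would pull only through the single bonds and that their lone pairs would push some density back. It expected that they would activate the double bond much less than a carbonyl group. Chlorine should be the better acceptor of the two halogens. Bromine should stand more in the way of C4 at C9. The forecaster expected that the barriers would rise in the order acetyl, methoxycarbonyl, chloro, bromo.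

Time to put energies on the board, with one convention: unless the sentence names something else, read every energy as electronic energy at ωB97M-V/def2-TZVP on geometries from B3LYP-D3(BJ)/def2-SVP in the gas phase and every barrier as measured from the separated molecules. The blind forecast that the barriers would rise in the order the acetyl member, the methoxycarbonyl member, the chloro member and the bromo member holds as far as the calculation tells them apart: in rising order of the barrier in electronic energy above the separated molecules at ωB97M-V/def2-TZVP//B3LYP-D3(BJ)/def2-SVP in the gas phase: the methoxycarbonyl member, 10.2 kcal/mol, and the acetyl member, 10.3 kcal/mol, about the same; the bromo member, 13.7 kcal/mol, and the chloro member, 14.5 kcal/mol, about the same. The calculation finds a range of 4.3 kcal/mol between the lowest and the highest value of the barrier in electronic energy above the separated molecules at ωB97M-V/def2-TZVP//B3LYP-D3(BJ)/def2-SVP in the gas phase in the series. Beside that stands a range of 4.5 kcal/mol between the lowest and the highest value of the barrier in electronic energy above the separated molecules at B3LYP-D3(BJ)/def2-SVP in the gas phase in the series.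

Now the reaction energies. In rising order of the reaction energy in electronic energy between the separate, relaxed molecules of the two sides at ωB97M-V/def2-TZVP//B3LYP-D3(BJ)/def2-SVP in the gas phase: the methoxycarbonyl member, -42.2 kcal/mol; the acetyl member, -40.9 kcal/mol; the bromo member, -37.8 kcal/mol; the chloro member, -36.6 kcal/mol. Does the reaction energy go along with the barrier here? Among the four members, in every pair that differs in both, the lower barrier in electronic energy above the separated molecules at ωB97M-V/def2-TZVP//B3LYP-D3(BJ)/def2-SVP in the gas phase goes with the lower reaction energy between the separate, relaxed molecules of the two sides.

We go on to the transition state and the new bond at C9. In rising order of the length of C4-C9 at the transition state: the chloro member, 2.09 Å, and the bromo member, 2.10 Å, about the same; the methoxycarbonyl member, 2.15 Å, and the acetyl member, 2.18 Å, about the same. Does the barrier go with the C4-C9 distance at the transition state? Among the four members, in every pair that differs in both, the lower barrier in electronic energy above the separated molecules at ωB97M-V/def2-TZVP//B3LYP-D3(BJ)/def2-SVP in the gas phase goes with the longer C4-C9 distance at the transition state.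

Charges and bond orders come next. Charges are IAO charges and bond orders are Wiberg bond orders in the IAO basis, at B3LYP-D3(BJ)/def2-SVP. The transition state is early in all four members. How far has each new bond come in each member? Start with the bromo member: C4-C9 stands at 35% of its change in bond order at the transition state of the bromo member, and O1-C3 stands at 26% of its change in bond order. The acetyl member has its own pair: C4-C9 stands at 31% of its change in bond order at the transition state of the acetyl member, and O1-C3 stands at 29% of its change in bond order. For the chloro member, C4-C9 stands at 36% of its change in bond order at the transition state of the chloro member, and O1-C3 stands at 27% of its change in bond order. And for the methoxycarbonyl member, C4-C9 stands at 32% of its change in bond order at the transition state of the methoxycarbonyl member, and O1-C3 stands at 28% of its change in bond order.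

Let us finish on the two ring atoms of the reacting double bond, beginning with the carbon that carries the group. In rising order of the charge on C9 at the transition state: the acetyl member, -0.11 e, and the bromo member, -0.11 e, and the methoxycarbonyl member, -0.11 e, about the same; the chloro member, -0.06 e. We then cross the double bond to the carbon that carries the hydrogen. In rising order of the charge on C3 at the transition state: the chloro member, -0.15 e, and the bromo member, -0.14 e, about the same; the methoxycarbonyl member, -0.11 e, and the acetyl member, -0.10 e, about the same. Does the barrier go with the charge on C3 at the transition state? Among the four members, in every pair that differs in both, the lower barrier in electronic energy above the separated molecules at ωB97M-V/def2-TZVP//B3LYP-D3(BJ)/def2-SVP in the gas phase goes with the less negative charge on C3 at the transition state.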